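As drawn, the reaction of the 4-pyridyl member is `[BH3-:4][NH3+:8].COC[C:5](c1ccncc1)=[O:6]>>[BH2:4][NH2:8].COC[C@@H:5](c1ccncc1)[OH:6]`. In the ketone `COC[C:5](=[O:6])c1ccncc1`, the carbonyl carbon C5 bears a methoxymethyl group and a 4-pyridyl ring. In the ketone `COC[C:5](=[O:6])c1ccc(Br)cc1`, C5 bears the methoxymethyl group and a 4-bromophenyl ring. Both ketones meet the partner `[BH3-:4][NH3+:8]`, which carries H8 on N8 and H4 on B4. H8 passes from N8 to O6 and H4 passes from B4 to C5: H8-N8 and B4-H4 break, while H8-O6 and H4-C5 form. The one change is the group on C5, and C5 itself gains a bond.

The forecaster judged that the move of H4 onto C5 would govern the barrier. It reasoned that the ring nitrogen would make C5 of the pyridyl ketone the better acceptor of H4. The forecaster argued that bromine would offset part of its inductive pull by lone-pair donation. It concluded that the 4-pyridyl member would have the lower barrier. The forecaster expected the ring to attenuate the effect on the gap.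

Unless something else is named, an energy here is an electronic energy at ωB97M-V/def2-TZVP on geometries from B3LYP-D3(BJ)/def2-SVP in the gas phase, and a barrier is counted from the separated molecules. On the direction of the effect, the blind forecast that the 4-pyridyl member would have the lower barrier holds: the barrier in electronic energy above the separated molecules at ωB97M-V/def2-TZVP//B3LYP-D3(BJ)/def2-SVP in the gas phase for the 4-bromophenyl member, 6.6 kcal/mol, is higher than that for the 4-pyridyl member, 5.4 kcal/mol. The blind forecast of 2.0 kcal/mol for the gap by which the 4-pyridyl member would lie below the other, both barriers taken in electronic energy above the separated molecules at ωB97M-V/def2-TZVP//B3LYP-D3(BJ)/def2-SVP in the gas phase, came out 0.8 kcal/mol too large, which counts as a hit. In the calculation, the barrier in electronic energy above the separated molecules at ωB97M-V/def2-TZVP//B3LYP-D3(BJ)/def2-SVP in the gas phase of the 4-bromophenyl member lies 1.2 kcal/mol above that of the 4-pyridyl member.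

Each transition state can now be read bond by bond. Bond orders are Wiberg bond orders in the IAO basis and charges are IAO charges, at B3LYP-D3(BJ)/def2-SVP. The transition state is early in both members. The varied group stands on C5, the atom that receives H4. For the two bonds of H4, B4-H4 and H4-C5 are about equally far along at the transition state of the 4-pyridyl member, and at the transition state of the 4-bromophenyl member, B4-H4 and H4-C5 are about equally far along. Turning to the two bonds of H8, H8-O6 and H8-N8 are about equally far along at the transition state of the 4-pyridyl member, and at the transition state of the 4-bromophenyl member, H8-O6 and H8-N8 are about equally far along. The two hydrogens can also be set against each other. At the transition state of the 4-pyridyl member, B4-H4 is further along than H8-O6, and B4-H4 is further along than H8-N8 at the transition state of the 4-pyridyl member. In the other ketone, at the transition state of the 4-bromophenyl member, H8-O6 is less advanced than B4-H4, and at the transition state of the 4-bromophenyl member, B4-H4 is further along than H8-N8. Side by side, the two members are about the same in the mean share of their change in bond order that the four forming and breaking bonds have made, the charge on H8, the charge on N8, the charge on B4, the charge on H4, the charge on C5, the charge on O6 and the synchronicity, all at the transition state.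

Each ketone ends as its alcohol, `COC[C@H](O)c1ccncc1` or `COC[C@@H](O)c1ccc(Br)cc1`, beside `BN`. At the end of the step, the reaction energy in electronic energy between the separate, relaxed molecules of the two sides at ωB97M-V/def2-TZVP//B3LYP-D3(BJ)/def2-SVP in the gas phase for the 4-pyridyl member, -24.8 kcal/mol, is lower than that for the 4-bromophenyl member, -23.1 kcal/mol. On the geometries' own level, the barrier in electronic energy above the separated molecules at B3LYP-D3(BJ)/def2-SVP in the gas phase for the 4-pyridyl member, 0.1 kcal/mol, is lower than that for the 4-bromophenyl member, 1.6 kcal/mol.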